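Two bonds have to be made in `CN(C)C(=O)[CH:8]=[N+:5]=[N-:7].C[C:9]#[C:3]C=O>>CN(C)C(=O)[C@H:8]1[N:5]=[N:7][C:3](C=O)=[C:9]1C`: C8-C9 and N7-C3. Both new bonds join the diazo compound `CN(C)C(=O)[CH:8]=[N+:5]=[N-:7]` to the alkyne `C[C:9]#[C:3]C=O`. C8 is the diazo carbon, which carries one hydrogen and the dimethylamide group, and N7 is the terminal nitrogen, bonded to the central N5. In the alkyne, C9 carries the methyl group and C3 the aldehyde group. The new bond C8-C9 joins the diazo carbon to the methyl-bearing alkyne carbon, and the new bond N7-C3 joins the terminal nitrogen to the aldehyde-bearing alkyne carbon. No bond is broken outright in the drawing. C8-N5, double in the diazo compound, drops to a single bond in the product, and C9-C3, triple in the alkyne, is drawn double there. N5-N7 is drawn double on both sides. The product `C[C:9]1=[C:3](C=O)[N:7]=[N:5][C@@H:8]1C(=O)N(C)C` carries a five-membered ring. Its atoms run C8, N5, N7, C3, C9 and back to C8. C8 stays bonded to the dimethylamide group and to its hydrogen, C3 keeps the aldehyde group and C9 the methyl group. N5 and N7 stay bonded to each other and become the two ring nitrogens.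

As drawn, from left to right, this step is a 1,3-dipolar cycloaddition of a diazo compound to an alkyne.

To follow the path in numbers, unless something else is named, an energy here is an electronic energy at B3LYP-D3(BJ)/def2-SVP in the gas phase and a barrier is counted from the complex of the two partners. Bond orders are Wiberg bond orders in the IAO basis. The atoms to watch are C8 and C9 on one side, N7 and C3 on the other. 25% of the way along the stretch of the path in which the bonds change, the electronic energy at B3LYP-D3(BJ)/def2-SVP in the gas phase lies 21.2 kcal/mol above the complex of the two partners; C8-C9 measures 2.14 Å (bond order 0.32), N7-C3 measures 2.55 Å (0.15). Where does the transition state lie? The transition state is reached at 30% of the stretch of the path in which the bonds change. How high is the barrier? The calculation gives a 21.7 kcal/mol barrier in electronic energy above the complex of the two partners at B3LYP-D3(BJ)/def2-SVP in the gas phase, with a 23.0 kcal/mol barrier in electronic energy above the complex of the two partners at ωB97M-V/def2-TZVP//B3LYP-D3(BJ)/def2-SVP in the gas phase beside it. How far have the bond changes come at the transition state? Judged by how far the bond changes have come at the transition state, 29% on average (under 40% early, over 60% late), the transition state is early; the per cent of the stretch says where it lies on the way, which is another measure. Do C8-C9 and N7-C3 change together or one after the other? Along the path N7-C3 lags behind C8-C9. C8-C9 reaches half of its change at 35% of the stretch of the path in which the bonds change, and N7-C3 reaches half of its change at 66% of that stretch. The path runs in one stage.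

Then C8-C9 and N7-C3 come up again. 99% of the way along the stretch of the path in which the bonds change, the electronic energy at B3LYP-D3(BJ)/def2-SVP in the gas phase lies 22.1 kcal/mol below the complex of the two partners; C8-C9 measures 1.52 Å (bond order 0.98), N7-C3 measures 1.53 Å (1.00). At 99% of that stretch the path is not yet at its end: the energy there lies 14.5 kcal/mol above the minimum at the product end of the path. The calculation finds a reaction energy that comes to -36.6 kcal/mol in electronic energy between the minima at the two ends of the path at B3LYP-D3(BJ)/def2-SVP in the gas phase.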